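`COC(=O)[C:4](C#N)=[N+:2]=[N-:6].CS[CH:7]=[CH2:5]`

Two bonds have to be made in this cycloaddition: C4-C5 forms, and N6-C7 forms. No bond is broken outright. The two partners are the diazo compound `COC(=O)[C:4](C#N)=[N+:2]=[N-:6]` and the vinyl sulfide `CS[CH:7]=[CH2:5]`. In the diazo compound C4 carries a methyl ester group and a cyano group and is joined to N2, which bears the formal positive charge; N6 is the terminal nitrogen and bears the formal negative charge. In the alkene C7 carries the methylthio group and C5 is the unsubstituted methylene end. The product is `COC(=O)[C@@:4]1(C#N)[N:2]=[N:6][C@H:7](SC)[CH2:5]1`, a five-membered ring in which C4, N2, N6, C7 and C5 are the ring members. As drawn, C4-N2 drops to a single bond, and C5-C7 drops to a single bond. At the saddle point the reacting atoms form a ring of five atoms, with the ester carbonyl group s-cis to the reacting C4-N2 double bond.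

The drawn structures leave several matters open. How high does the energy stand at the points where the new contacts can be inspected? Where on the path does the transition state lie? How far has each of the two new bonds come there? Is the change spread over one stage or over several?

Two conventions are needed for what comes next. On the energies, what follows is electronic energy at B3LYP-D3(BJ)/def2-SVP in the gas phase wherever nothing else is named, with each barrier counted from the complex of the two partners. On the descriptors, by bond order is meant the Wiberg bond order in the IAO basis, by charge the IAO charge.

The place to begin is the reactant end of the stretch, where the quantities of interest are the two separations between the partners, carbon to carbon and nitrogen to carbon. 1% into the stretch of the path in which the bonds change, the electronic energy at B3LYP-D3(BJ)/def2-SVP in the gas phase stands at 14.2 kcal/mol above the complex of the two partners; C4-C5 is 2.61 Å long (bond order 0.05), N6-C7 is 2.55 Å long (0.05).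

The next matter is the position of the saddle point. In the calculation, the transition state comes at 42% of the stretch of the path in which the bonds change. By the criterion of bond progress, judged by how far the bond changes have come, the transition state is early. On the relation between the two new contacts, at the transition state, C4-C5 and N6-C7 are about equally far along. The height of this point is a barrier in electronic energy above the complex of the two partners at B3LYP-D3(BJ)/def2-SVP in the gas phase that comes to 26.3 kcal/mol. A single-point refinement on the same geometry yields a barrier in electronic energy above the complex of the two partners at ωB97M-V/def2-TZVP//B3LYP-D3(BJ)/def2-SVP in the gas phase that comes to 28.2 kcal/mol.

Beyond the saddle point the question is where each new bond reaches its midpoint. The computed bond orders indicate that C4-C5 is half changed at 50% of the stretch of the path in which the bonds change, and that N6-C7 is half changed at 51% of that stretch. As for the overall form of the change, along the path the bonds change in one stage.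

What remains is the product side of the stretch, where the same two distances and their bond orders are again the things to inspect, along with the energy that still separates the system from its reference. 77% into the stretch of the path in which the bonds change, the electronic energy at B3LYP-D3(BJ)/def2-SVP in the gas phase stands at 9.7 kcal/mol above the complex of the two partners; C4-C5 is 1.78 Å long (bond order 0.82), N6-C7 is 1.84 Å long (0.74).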